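I read the drawing, `CC(C)(C1CC1)[C:2]#[CH:4].C1CO[BH:5]O1>>CC(C)(C1CC1)/[CH:2]=[CH:4]/[B:5]1OCCO1`, and list what has to change: C4-B5 forms, C2-H5 forms, B5-H5 breaks. The step drawn here, read from left to right, is a hydroboration of an alkyne by a free monomeric borane, boron and hydrogen adding to one side over four centres. Partner A is `[CH:4]#[C:2]C(C)(C)C1CC1`, which bears C2 and C4, and partner B is `[BH:5]1OCCO1`, which bears B5 and H5.

Now the surroundings of the reacting atoms. C4 is the terminal carbon of the triple bond and carries one hydrogen of its own. C2 is the inner carbon. Its neighbour is a carbon with two methyl groups and a ring on it. That ring has three members. Partner B has a ring too, and that one has five members, two of them oxygen atoms. In the product, C2 and C4 are joined by a double bond, C4 bears the boron and C2 bears the former H5.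

I have several open questions. How long are the three bonds at the saddle point? How far has each come? Which partner gives electrons? What does it cost to bend each partner into shape? How high is the barrier, and where does the step end?

I start with the geometry. The optimised saddle point has a single imaginary frequency of 622i cm-1. Which bond moves most in that mode? Of the stretching of the three forming and breaking bonds in the imaginary mode, C2-H5 makes up 83%. The same structure has 1.75 Å for C4-B5 and 1.73 Å for C2-H5 and 1.26 Å for B5-H5 at the transition state. Now I look at both ends of the path. Partner B starts with B5-H5 measuring 1.20 Å at the reactant end of the path. The product holds C4-B5 measuring 1.55 Å at the product end of the path and C2-H5 measuring 1.10 Å.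

Lengths alone leave me without a common scale, so I turn to bonding. Charges are IAO charges and bond orders are Wiberg bond orders in the IAO basis, at B3LYP-D3(BJ)/def2-SVP. The saddle point carries a C4-B5 bond order of 0.55 at the transition state, a C2-H5 bond order of 0.15 and a B5-H5 bond order of 0.69. Between the two alkyne carbons stands a C4-C2 bond order of 2.22. C4-B5 stands at 54% of its change in bond order. C2-H5 stands at 16% of its change in bond order, and B5-H5 stands at 28% of its change in bond order. At the transition state, C4-B5 is further along than C2-H5. On average the three forming and breaking bonds stand at 33% of their change in bond order at the transition state, and the transition state is early. Is there an intermediate on the way? Along the path the bonds change in one stage.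

Next, the electrons. I settle the direction with the charge flow. Partner A has given up 0.25 e of charge at the transition state, and partner B has taken up 0.25 e of charge at the transition state. The frontier orbitals come next. The gap from the HOMO of partner B to the LUMO of partner A at B3LYP-D3(BJ)/def2-SVP, 8.9 eV, is larger than the gap from the HOMO of partner A to the LUMO of partner B at B3LYP-D3(BJ)/def2-SVP, 8.1 eV.

Now I can turn to energies. Unless something else is named, barriers are counted from the separated molecules and given in electronic energy with zero-point energy, in the gas phase, at ωB97M-V/def2-TZVP//B3LYP-D3(BJ)/def2-SVP. In the calculation the step has a 31.5 kcal/mol barrier at ωB97M-V/def2-TZVP//B3LYP-D3(BJ)/def2-SVP in the gas phase, in electronic energy with zero-point energy, above the separated molecules. What does the bending cost? The electronic distortion energy of partner A at B3LYP-D3(BJ)/def2-SVP in the gas phase, 9.8 kcal/mol, is smaller than that of partner B, 28.5 kcal/mol. Now I split the climb into its parts. The 9.8 kcal/mol of electronic energy to distort partner A, the 28.5 kcal/mol of electronic energy to distort partner B and the electronic interaction energy of -8.8 kcal/mol between them add up to the barrier of 29.5 kcal/mol in electronic energy above the separated molecules at B3LYP-D3(BJ)/def2-SVP in the gas phase.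

One question remains: where does the step end? It closes with a reaction energy of -44.3 kcal/mol at ωB97M-V/def2-TZVP//B3LYP-D3(BJ)/def2-SVP in the gas phase, in electronic energy with zero-point energy, between the separate, relaxed molecules of the two sides.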